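`C[CH:5]=[N+:4]=[N-:9].O=[N+]([O-])c1cccc(C[C:1]#[CH:3])c1`

Student: What happens along the path when this diazo compound meets this alkyne?

Tutor: Let us start with the ring of five atoms in which the bonds change, C5, N4, N9, C3 and C1, and with the reaction as drawn: `C[CH:5]=[N+:4]=[N-:9].O=[N+]([O-])c1cccc(C[C:1]#[CH:3])c1>>C[C@@H:5]1[N:4]=[N:9][CH:3]=[C:1]1Cc1cccc([N+](=O)[O-])c1`. The step drawn here, read from left to right, is a 1,3-dipolar cycloaddition of a diazo compound to an alkyne.

Take the left-hand side atom by atom. In the diazo compound, C5 carries a methyl group and a hydrogen and is double-bonded to N4, and N4 is double-bonded to the end nitrogen N9. N4 bears a formal positive charge and N9 a formal negative one. In the alkyne, C1 and C3 are joined by a triple bond: C3 is the terminal carbon with its hydrogen, and C1 carries a methylene group that leads to a benzene ring with a nitro group on it.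

Now the right-hand side. The five atoms are closed into a ring. Two bonds form, C5-C1 and N9-C3. C5-N4 drops to a single bond. N4 and N9 are drawn with a double bond on the right as well, and their two formal charges are gone. C1 and C3 stand in a double bond inside the ring. C5 has become a stereocentre that still holds its methyl group and hydrogen, and the methylene group with its nitro-bearing ring stays on C1.

Two things are open now, the height of the climb and the place of its summit. A word on the numbers comes in between: the setting, unless another is named: electronic energy, B3LYP-D3(BJ)/def2-SVP, the gas phase, with a barrier measured from the complex of the two partners. Bond orders are Wiberg bond orders in the IAO basis.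

How high is the barrier? The calculation finds a barrier that comes to 17.9 kcal/mol above the complex of the two partners, in electronic energy at B3LYP-D3(BJ)/def2-SVP in the gas phase. Beside it stands a barrier that comes to 19.0 kcal/mol above the complex of the two partners, in electronic energy at ωB97M-V/def2-TZVP//B3LYP-D3(BJ)/def2-SVP in the gas phase.

Where does the transition state lie? 32% of the stretch of the path in which the bonds change lies before the transition state. Look at C5 and C1, then at N9 and C3, at that point of the path. 32% into the stretch of the path in which the bonds change, the electronic energy at B3LYP-D3(BJ)/def2-SVP in the gas phase stands at 17.9 kcal/mol above the complex of the two partners; C5-C1 is 2.27 Å long (bond order 0.29), N9-C3 is 2.31 Å long (0.26).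

How far have the two forming bonds come at the transition state? The two forming bonds have made 27% of their change in bond order at the transition state, on average: by that measure (under 40% early, over 60% late) it is early; where it lies on the way, in per cent of the stretch, is another measure. Along the path the bonds change in one stage.

Look once more at C5 with C1 and N9 with C3. 99% into the stretch of the path in which the bonds change, the electronic energy at B3LYP-D3(BJ)/def2-SVP in the gas phase stands at 42.4 kcal/mol below the complex of the two partners; C5-C1 is 1.53 Å long (bond order 0.98), N9-C3 is 1.56 Å long (1.01). The path goes on beyond the point at 99% of that stretch: the energy there is still 6.8 kcal/mol above the minimum at the product end of the path. For the whole step, the calculation has a reaction energy that comes to -49.2 kcal/mol between the minima at the two ends of the path, in electronic energy at B3LYP-D3(BJ)/def2-SVP in the gas phase.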